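I start with what sits on the reacting atoms.

`C=CC(=O)OC[CH:8]=[CH2:6].FC(F)(F)[C:5](=[O:3])[O:7][OH:4]>>C=CC(=O)OC[C@H:8]1[CH2:6][O:4]1.FC(F)(F)[C:5]([OH:3])=[O:7]`

On the left, C6 and C8 are the two ends of a carbon-carbon double bond. C6 is a bare methylene end. C8 carries one hydrogen and a methylene group, and that methylene holds the oxygen of the ester group. The second double bond, on the far side of the ester group, is drawn alike on both sides. I set it aside. In the other molecule, O4 carries H4 and is joined to O7. O7 sits on C5. C5 also has a double bond to O3 and carries the trifluoromethyl group.

Now the right side. C6-O4 forms and C8-O4 forms. The new molecule has a three-membered ring, and C6-C8 drops to a single bond. O4-O7 breaks and O4-H4 breaks. H4-O3 forms. C5-O3 drops to a single bond, and O7-C5 rises to a double bond. That makes three bonds formed and two broken.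

As drawn, from left to right, this step is an epoxidation of an alkene by a peracid (the Prilezhaev reaction).

I stay with one set of structures. The saddle point and the minima on both sides were optimised at B3LYP-D3(BJ)/def2-SVP. Every other level here is a single point on those geometries. What does each of those levels do to the barrier? And how high is the barrier at each one?

Unless the sentence names something else, read every energy as electronic energy at B3LYP-D3(BJ)/def2-SVP in the gas phase and every barrier as measured from the separated molecules.

I take the shifts one level at a time, beginning with another basis set and a functional of the same name. Set against B3LYP-D3(BJ)/def2-SVP, B3LYP/6-31G(d)//B3LYP-D3(BJ)/def2-SVP raises the barrier, counted from the separated molecules, by 3.5 kcal/mol (this shift includes the effect of dropping the dispersion correction); both barriers are in electronic energy in the gas phase. Now I keep that basis set and change the functional. Set against B3LYP-D3(BJ)/def2-SVP, M06-2X/6-31G(d)//B3LYP-D3(BJ)/def2-SVP raises the barrier, counted from the separated molecules, by 13.2 kcal/mol; both barriers are in electronic energy in the gas phase. Then I keep this functional and change the basis set. Set against B3LYP-D3(BJ)/def2-SVP, M06-2X/6-311+G(d,p)//B3LYP-D3(BJ)/def2-SVP raises the barrier, counted from the separated molecules, by 13.0 kcal/mol; both barriers are in electronic energy in the gas phase. One name remains, with its own functional and its own basis set. Set against B3LYP-D3(BJ)/def2-SVP, ωB97X-D/def2-TZVP//B3LYP-D3(BJ)/def2-SVP raises the barrier, counted from the separated molecules, by 12.4 kcal/mol; both barriers are in electronic energy in the gas phase.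

Now the barriers themselves, in the same order. The geometry's own level opens with a barrier of 5.1 kcal/mol above the separated molecules, in electronic energy at B3LYP-D3(BJ)/def2-SVP in the gas phase. The first single point carries a barrier of 8.6 kcal/mol above the separated molecules, in electronic energy at B3LYP/6-31G(d)//B3LYP-D3(BJ)/def2-SVP in the gas phase. Next I write down a barrier of 18.3 kcal/mol above the separated molecules, in electronic energy at M06-2X/6-31G(d)//B3LYP-D3(BJ)/def2-SVP in the gas phase. The step then stands at a barrier of 18.1 kcal/mol above the separated molecules, in electronic energy at M06-2X/6-311+G(d,p)//B3LYP-D3(BJ)/def2-SVP in the gas phase. The last single point carries a barrier of 17.5 kcal/mol above the separated molecules, in electronic energy at ωB97X-D/def2-TZVP//B3LYP-D3(BJ)/def2-SVP in the gas phase.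

One question remains. How far apart do the two sides lie at each level? I begin again at the geometry's own level, with a reaction energy of -51.9 kcal/mol between the separate, relaxed molecules of the two sides, in electronic energy at B3LYP-D3(BJ)/def2-SVP in the gas phase. Next I note a reaction energy of -50.2 kcal/mol between the separate, relaxed molecules of the two sides, in electronic energy at B3LYP/6-31G(d)//B3LYP-D3(BJ)/def2-SVP in the gas phase. The third entry is a reaction energy of -57.9 kcal/mol between the separate, relaxed molecules of the two sides, in electronic energy at M06-2X/6-31G(d)//B3LYP-D3(BJ)/def2-SVP in the gas phase. After it I have a reaction energy of -58.8 kcal/mol between the separate, relaxed molecules of the two sides, in electronic energy at M06-2X/6-311+G(d,p)//B3LYP-D3(BJ)/def2-SVP in the gas phase. I close with a reaction energy of -54.2 kcal/mol between the separate, relaxed molecules of the two sides, in electronic energy at ωB97X-D/def2-TZVP//B3LYP-D3(BJ)/def2-SVP in the gas phase.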